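Student: What has to happen, bond by bond, when these two molecules close up into the ring, and how high is the climb?

Tutor: Start with the drawing. Partner A is `[CH2:5]=[N+:8]([O-:4])CC`, which bears O4, C5 and N8, and partner B is `C[C:1]#[C:9]Br`, which bears C1 and C9. In partner A the nitrogen N8 carries a formal positive charge and an ethyl group, O4 carries the formal negative charge, and C5 is a methylene end with nothing but hydrogens on it. In partner B the triple bond runs between C9 and C1. A bromine sits on C9 and a methyl group on C1. The product `CC[N:8]1[CH2:5][C:9](Br)=[C:1](C)[O:4]1` is a ring of five atoms, so two new bonds are needed. C5-C9 forms, and O4-C1 forms. C5-N8 drops to a single bond, and C9-C1 drops to a double bond.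

From the structures alone, the forecaster reasoned that bromine would make C9 the electrophilic end of the alkyne. It thought that the open methylene carbon of the dipole would pair with that end through the best frontier orbital overlap, mistaking that carbon for the nucleophilic end, which in a nitrone is the oxygen. On that reasoning the carbon-carbon bond was expected to be further along at the saddle point, with the carbon-oxygen contact expected to stay longer. The forecaster argued that the linear alkyne would have to bend, and that the loose complex would have to reorganise. It therefore expected a barrier toward the upper side of what such cycloadditions usually need.

Now the saddle point itself, where the reacting atoms form a ring of five atoms. The optimised structure has 2.18 Å for C5-C9 and 2.22 Å for O4-C1 at the transition state. For the carbon-carbon contact, the forecast of 2.20 Å for C5-C9 came out 0.02 Å too long, which counts as a hit. The forecast of 2.42 Å for O4-C1 came out 0.20 Å too long.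

How far has each bond come? A word on terms: by bond order is meant the Wiberg bond order in the IAO basis, by charge the IAO charge, at B3LYP-D3(BJ)/def2-SVP. In those terms C5-C9 has made 33% of its change in bond order at the transition state, and O4-C1 has made 25% of its change in bond order. The blind forecast that C5-C9 would be further along than O4-C1 at the transition state has the numbers leaning in its favour: they put C5-C9 ahead, though not by enough on every measure for a firm call. As for the course of the path, along the path the bonds change in one stage, and the transition state is early.

Only now the energies, with their convention: what follows is electronic energy at ωB97M-V/def2-TZVP on geometries from B3LYP-D3(BJ)/def2-SVP in the gas phase wherever nothing else is named, with each barrier counted from the complex of the two partners. Reaching the saddle point takes a barrier of 17.8 kcal/mol in electronic energy above the complex of the two partners at ωB97M-V/def2-TZVP//B3LYP-D3(BJ)/def2-SVP in the gas phase. Beyond it the step ends with a reaction energy in electronic energy between the minima at the two ends of the path at ωB97M-V/def2-TZVP//B3LYP-D3(BJ)/def2-SVP in the gas phase that comes to -50.1 kcal/mol. Regarding the height of the climb, the blind forecast of 14.0 kcal/mol for the barrier in electronic energy above the complex of the two partners at ωB97M-V/def2-TZVP//B3LYP-D3(BJ)/def2-SVP in the gas phase came out 3.8 kcal/mol too low.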